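In `C/[N:8]=[C:4](\N)[CH2:1][N:2]=O>>C[N:8]([N:2]=O)[C:4](N)=[CH2:1]` one bond forms and one bond breaks: N2-N8 forms and C1-N2 breaks. Which other reactions change the same bonds, and how high are their barriers?

The drawings tell the case. In the reactant `C/[N:8]=[C:4](\N)[CH2:1][N:2]=O` the nitroso nitrogen N2 is attached to the methylene carbon C1, which is attached in turn to the amidine carbon C4; N8 is the imine nitrogen of that amidine and carries a methyl group. In the product `C[N:8]([N:2]=O)[C:4](N)=[CH2:1]` the nitroso group stands on N8. C1-C4 rises to a double bond, and C4-N8 drops to a single bond. The nitroso group thus moves from one end of the three-atom unit made of C1, C4 and N8 to the other end, and at the transition state the reacting atoms form a ring of four atoms. The amino group on C4 and the methyl group on N8 keep their places in both drawings.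

What makes a class out of such events?

The class is defined by the bonds that form, break and change their bond order (N2-N8 forms, C1-N2 breaks, and C1-C4 and C4-N8 change their bond order), by one reactant molecule and by the RGD1 data set, computed anew at B3LYP-D3(BJ)/def2-SVP; nothing else is shared by rule. The numbers of the class are counted over 43 of the reactions of this class from the RGD1 data set that we have computed anew, each with a path of our own that joins its two ends.

An energy needs its convention at this point: barriers are counted from the minimum at the reactant end of the path; unless something else is named they are given in electronic energy, in the gas phase, at ωB97M-V/def2-TZVP//B3LYP-D3(BJ)/def2-SVP. Over the counted reactions the calculations give a median barrier of the class of 86.4 kcal/mol in electronic energy above the minimum at the reactant end of the path. The upper end of the spread is marked by a 90th-percentile barrier of the class of 97.6 kcal/mol. The same count yields a median reaction energy of the class of 54.1 kcal/mol in electronic energy.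

What does the card say of this reaction when this reaction is kept out of the count? In the test, the class card's estimate of 86.5 kcal/mol for the barrier in electronic energy above the minimum at the reactant end of the path at ωB97M-V/def2-TZVP//B3LYP-D3(BJ)/def2-SVP in the gas phase, made without this reaction, came out 48.3 kcal/mol too high. How good is such an estimate over the counted reactions? The leave-one-out test returns a mean absolute error of 9.7 kcal/mol for the card's own estimate of the barrier in electronic energy (the median of the other members), each member left out in turn.

Now the case itself. For the migration of the nitroso group from C1 to N8 the calculation finds a 38.2 kcal/mol barrier in electronic energy above the minimum at the reactant end of the path at ωB97M-V/def2-TZVP//B3LYP-D3(BJ)/def2-SVP in the gas phase. The two ends of the path are separated by a reaction energy of 1.5 kcal/mol in electronic energy between the minima at the two ends of the path at ωB97M-V/def2-TZVP//B3LYP-D3(BJ)/def2-SVP in the gas phase. As for the place of the transition state on the path, the saddle point is central.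

The lengths remain. How long are the two reacting bonds at the saddle points of the class? For the forming bond the spread runs from a 10th-percentile N2-N8 length of 1.71 Å at the transition states of the class to a 90th-percentile N2-N8 length of 1.94 Å. For the breaking bond the count gives a median C1-N2 length of 1.57 Å. Applied to the forming bond of this reaction, the class card's estimate of 1.81 Å for N2-N8 at the transition state, made without this reaction, came out 0.14 Å too short. For the breaking bond, the class card's estimate of 1.57 Å for C1-N2 at the transition state, made without this reaction, came out 0.71 Å too short. The optimised saddle point of this reaction has N2-N8 at 1.95 Å and C1-N2 at 2.28 Å at the transition state.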